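Which bonds have to be made and broken in `CC(C)(C)[C:6]1=[C:2](C(F)(F)F)[N:7](C)[C:3](=[O:5])[C:1]1=O>>CC(C)(C)[C:6](=[C:1]=O)/[C:2](C(F)(F)F)=[N:7]/C.[C-:3]#[O+:5]`, and what is each molecule on the two sides?

N7-C3 and C3-C1 are the two bonds that have to break. As drawn, from left to right, this step is a loss of carbon monoxide from a pyrrole-2,3-dione to an imidoylketene. Take the reactant atom by atom. It is a five-membered ring of N7, C3, C1, C6 and C2. N7 is a ring nitrogen carrying a methyl group, and its ring partners are C2 and C3. C3 is a carbonyl carbon, doubly bonded to O5, and it stands directly beside C1, a second carbonyl carbon, whose oxygen bears no label. C6 carries a tert-butyl group and C2 a trifluoromethyl group, and the ring's one carbon-carbon double bond joins C6 and C2.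

Both bonds that break end at C3, and they are the two ring bonds of that atom. No bond forms between atoms that were apart in the reactant. C3 and O5 make up one product on their own, a separate molecule drawn with a triple bond, a formal negative charge on C3 and a formal positive charge on O5.

The other product is an open chain in which N7 is bonded to C2, C2 to C6, and C6 to C1. N7-C2 rises to a double bond, an imine unit whose nitrogen has the methyl carbon as its other partner. C1-C6 rises to a double bond, and C1 is the central carbon of a ketene, doubly bonded to C6 on one side and to its oxygen on the other. C6-C2 drops to a single bond.

All energies are electronic energies in the gas phase; only the level of the energy changes: the geometries are those of B3LYP-D3(BJ)/def2-SVP; a reaction energy is the difference between the separate, relaxed molecules of the two sides. For this step the calculation gives a reaction energy of 30.7 kcal/mol at B3LYP/def2-SVP and of 34.6 kcal/mol at B3LYP-D3(BJ)/def2-SVP: the reaction energy shifts by +3.9 kcal/mol. Among the 226 steps counted for this class, the shift has a median of +3.9 kcal/mol, eight of ten from +3.4 kcal/mol to +4.2 kcal/mol; this step is among those counted and lies inside that span. Given a further step of the class, add 3.9 kcal/mol to its reaction energy at B3LYP/def2-SVP to estimate the one at B3LYP-D3(BJ)/def2-SVP, with a margin of 0.5 kcal/mol, that span's farthest reach from its median; it is the shift's spread that the margin measures: how near either level comes to the true value is another matter. Worked on this step, 30.7 kcal/mol plus 3.9 kcal/mol makes 34.6 kcal/mol: the value at B3LYP-D3(BJ)/def2-SVP, to the tenth. With the geometries unchanged, a better level, ωB97M-V/def2-TZVP, gives this step a reaction energy of +24.1 kcal/mol.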